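In `CS(=O)(=O)[N:3]=[N+:6]=[N-:2].C[C:4]#[C:9]Br>>CS(=O)(=O)[n:3]1[n:6][n:2][c:4](C)[c:9]1Br`, two bonds have to be made, N3-C9 and N2-C4, and the drawing marks no bond as broken. The left side can be read atom by atom. N3 carries the methanesulfonyl group and stands at one end of a chain of three nitrogens, with N6 in the middle and N2 at the free end. N6 is drawn with a positive formal charge and N2 with a negative one, and neither charge remains in the drawn product. In the other molecule, C4 carries the methyl group, C9 carries the bromine, and these two carbons share a triple bond. N3 is to join C9 and N2 is to join C4, so the bromine comes to stand on the ring carbon bonded to the sulfonyl-bearing nitrogen. The product is drawn as a five-membered ring of N3, N6, N2, C4 and C9. The step drawn here, read from left to right, is a 1,3-dipolar cycloaddition of an azide to an alkyne.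

The saddle point and the minima on both sides were optimised at B3LYP-D3(BJ)/def2-SVP, and every other level discussed here is a single point on those geometries. Three questions are open. How high does the saddle point stand at the geometry's own level? How far does that number differ at each of the other levels, and in which direction? What do the same levels make of the reaction energy? The discussion concerns this one saddle point and these levels alone. Unless the sentence names something else, read every energy as electronic energy at B3LYP-D3(BJ)/def2-SVP in the gas phase and every barrier as measured from the separated molecules.

The shifts come first, each counted from the geometry's own level. The opening comparison is with B3LYP/6-31G(d), a level that keeps the name of the same hybrid method. Set against B3LYP-D3(BJ)/def2-SVP, B3LYP/6-31G(d)//B3LYP-D3(BJ)/def2-SVP raises the barrier, counted from the separated molecules, by 6.5 kcal/mol (this shift includes the effect of dropping the dispersion correction); both barriers are in electronic energy in the gas phase. Three further levels share one basis set, and they are taken here one name after another. Set against B3LYP-D3(BJ)/def2-SVP, M06-2X/def2-TZVP//B3LYP-D3(BJ)/def2-SVP raises the barrier, counted from the separated molecules, by 9.9 kcal/mol; both barriers are in electronic energy in the gas phase. The next name in the series brings its own figure. Set against B3LYP-D3(BJ)/def2-SVP, ωB97M-V/def2-TZVP//B3LYP-D3(BJ)/def2-SVP raises the barrier, counted from the separated molecules, by 6.7 kcal/mol; both barriers are in electronic energy in the gas phase. One level of the three remains. Set against B3LYP-D3(BJ)/def2-SVP, ωB97X-D/def2-TZVP//B3LYP-D3(BJ)/def2-SVP raises the barrier, counted from the separated molecules, by 9.4 kcal/mol; both barriers are in electronic energy in the gas phase.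

Now the barriers themselves, in the same order of levels, headed by the geometry's own level. In the calculation, on the geometries optimised at B3LYP-D3(BJ)/def2-SVP, the saddle point's and those of the minima on both sides, the barrier in electronic energy above the separated molecules in the gas phase comes to 17.3 kcal/mol at B3LYP-D3(BJ)/def2-SVP, 23.8 kcal/mol at B3LYP/6-31G(d), 27.2 kcal/mol at M06-2X/def2-TZVP, 24.0 kcal/mol at ωB97M-V/def2-TZVP and 26.7 kcal/mol at ωB97X-D/def2-TZVP.

The last question concerns the two ends of the step, the separate reactants and the separate product, again in the same order of levels. The calculation opens this series with a -65.7 kcal/mol reaction energy in electronic energy between the separate, relaxed molecules of the two sides at B3LYP-D3(BJ)/def2-SVP in the gas phase. Next comes a -58.4 kcal/mol reaction energy in electronic energy between the separate, relaxed molecules of the two sides at B3LYP/6-31G(d)//B3LYP-D3(BJ)/def2-SVP in the gas phase. The third entry is a -59.7 kcal/mol reaction energy in electronic energy between the separate, relaxed molecules of the two sides at M06-2X/def2-TZVP//B3LYP-D3(BJ)/def2-SVP in the gas phase. The fourth is a -64.3 kcal/mol reaction energy in electronic energy between the separate, relaxed molecules of the two sides at ωB97M-V/def2-TZVP//B3LYP-D3(BJ)/def2-SVP in the gas phase. The series closes with a -62.1 kcal/mol reaction energy in electronic energy between the separate, relaxed molecules of the two sides at ωB97X-D/def2-TZVP//B3LYP-D3(BJ)/def2-SVP in the gas phase.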